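`C[N+:8](C)([CH2:4][C:6](C1CCC1)=[CH2:5])[O-:2]`

N8 carries two methyl groups, the negatively charged oxygen O2 and the methylene carbon C4, and it bears the positive formal charge. C4 leads to C6, which holds the cyclobutyl ring and is joined by a double bond to the methylene end C5. The step as drawn is `C[N+:8](C)([CH2:4][C:6](C1CCC1)=[CH2:5])[O-:2]>>C[N:8](C)[O:2][CH2:5][C:6](C1CCC1)=[CH2:4]`.

The step drawn here, read from left to right, is a [2,3]-Meisenheimer rearrangement of an allylic amine oxide.

The drawing shows that the C5-O2 bond forms and C4-N8 breaks, while C5-C6 drops to a single bond and C6-C4 rises to a double bond. The forecaster reasoned that the oxygen would act as a good nucleophile and that the bond from C4 to the charged nitrogen would leave readily. The forecaster reasoned that bond making and bond breaking would run in one motion and that they would reinforce each other. The forecaster expected the loss of charge separation and a strong new carbon-oxygen bond in place of a weaker carbon-nitrogen bond to make the step downhill.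

How high is the climb to the saddle point? The level is ωB97M-V/def2-TZVP//B3LYP-D3(BJ)/def2-SVP in the gas phase, the energies are given in electronic energy and a barrier is counted from the reactant at its lowest located minimum, unless something else is named. The bare electronic energy gives a barrier that comes to 25.2 kcal/mol in electronic energy above the reactant at its lowest located minimum at ωB97M-V/def2-TZVP//B3LYP-D3(BJ)/def2-SVP in the gas phase. The blind forecast of 19.0 kcal/mol for the barrier in electronic energy above the reactant at its lowest located minimum at ωB97M-V/def2-TZVP//B3LYP-D3(BJ)/def2-SVP in the gas phase proved 6.2 kcal/mol too low.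

The kind of energy is the next thing to vary. Zero-point energy comes first, with a barrier that comes to 23.4 kcal/mol in electronic energy with zero-point energy above the reactant at its lowest located minimum at ωB97M-V/def2-TZVP//B3LYP-D3(BJ)/def2-SVP in the gas phase. Enthalpy comes next, with a barrier that comes to 23.4 kcal/mol in enthalpy above the reactant at its lowest located minimum at ωB97M-V/def2-TZVP//B3LYP-D3(BJ)/def2-SVP in the gas phase. The harmonic treatment of free energy brings a barrier that comes to 23.4 kcal/mol in free energy (harmonic, 1 atm) above the reactant at its lowest located minimum at ωB97M-V/def2-TZVP//B3LYP-D3(BJ)/def2-SVP in the gas phase, and the other standard state brings a barrier that comes to 23.4 kcal/mol in free energy (harmonic, 1 M) above the reactant at its lowest located minimum at ωB97M-V/def2-TZVP//B3LYP-D3(BJ)/def2-SVP in the gas phase. The treatment of low modes after Grimme places each vibration's entropy between that of a harmonic oscillator and that of a free rotor, closer to the rotor the softer the vibration, while zero-point energy and enthalpy stay harmonic. This treatment brings a barrier that comes to 23.4 kcal/mol in free energy (low modes after Grimme, 1 atm) above the reactant at its lowest located minimum at ωB97M-V/def2-TZVP//B3LYP-D3(BJ)/def2-SVP in the gas phase, and its counterpart at the other standard state is a barrier that comes to 23.4 kcal/mol in free energy (low modes after Grimme, 1 M) above the reactant at its lowest located minimum at ωB97M-V/def2-TZVP//B3LYP-D3(BJ)/def2-SVP in the gas phase.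

The structures can also stay fixed while the method changes. On the geometries optimised at B3LYP-D3(BJ)/def2-SVP, the saddle point's and those of the minima on both sides, the barrier in electronic energy above the reactant at its lowest located minimum in the gas phase comes to 14.7 kcal/mol at B3LYP-D3(BJ)/def2-SVP, 16.0 kcal/mol at B3LYP-D3(BJ)/6-31G(d), 26.4 kcal/mol at M06-2X/6-311+G(d,p), 17.6 kcal/mol at PBE0-D3(BJ)/def2-SVP and 25.2 kcal/mol at ωB97M-V/def2-TZVP. From B3LYP-D3(BJ)/def2-SVP to B3LYP-D3(BJ)/6-31G(d)//B3LYP-D3(BJ)/def2-SVP the barrier, counted from the reactant at its lowest located minimum, rises by 1.3 kcal/mol; both barriers are in electronic energy in the gas phase. From B3LYP-D3(BJ)/def2-SVP to PBE0-D3(BJ)/def2-SVP//B3LYP-D3(BJ)/def2-SVP the barrier, counted from the reactant at its lowest located minimum, rises by 2.9 kcal/mol; both barriers are in electronic energy in the gas phase. From B3LYP-D3(BJ)/def2-SVP to M06-2X/6-311+G(d,p)//B3LYP-D3(BJ)/def2-SVP the barrier, counted from the reactant at its lowest located minimum, rises by 11.7 kcal/mol; both barriers are in electronic energy in the gas phase.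

One more variation remains. At B3LYP-D3(BJ)/def2-SVP, in electronic energy, a conductor-like polarizable continuum model of toluene in place of the gas phase raises the barrier, counted from the reactant at its lowest located minimum, by 2.3 kcal/mol; at B3LYP-D3(BJ)/def2-SVP, in electronic energy, the SMD (solvation model based on density) continuum model of toluene in place of the gas phase raises the barrier, counted from the reactant at its lowest located minimum, by 1.3 kcal/mol. At B3LYP-D3(BJ)/def2-SVP, in electronic energy, a conductor-like polarizable continuum model of acetonitrile in place of the gas phase raises the barrier, counted from the reactant at its lowest located minimum, by 4.4 kcal/mol; at B3LYP-D3(BJ)/def2-SVP, in electronic energy, the SMD (solvation model based on density) continuum model of acetonitrile in place of the gas phase raises the barrier, counted from the reactant at its lowest located minimum, by 3.3 kcal/mol.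

The step leads on to the hydroxylamine ether `C=C(CON(C)C)C1CCC1`. The path closes with a -13.6 kcal/mol reaction energy in electronic energy between the minima at the two ends of the path at ωB97M-V/def2-TZVP//B3LYP-D3(BJ)/def2-SVP in the gas phase. The geometry's own level has a -17.7 kcal/mol reaction energy in electronic energy between the minima at the two ends of the path at B3LYP-D3(BJ)/def2-SVP in the gas phase. The step also carries a -10.6 kcal/mol reaction energy in electronic energy between the reactant and the product, each at its lowest located minimum at ωB97M-V/def2-TZVP//B3LYP-D3(BJ)/def2-SVP in the gas phase. The blind forecast of -26.0 kcal/mol for the reaction energy in electronic energy between the reactant and the product, each at its lowest located minimum at ωB97M-V/def2-TZVP//B3LYP-D3(BJ)/def2-SVP in the gas phase proved 15.4 kcal/mol too low.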